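The cyclopropyl member and the methoxymethyl member share one partner, `[BH3-][NH2+]CCC`, and part company at the aldehyde, `O=CC1CC1` in the one and `COCC=O` in the other. Drawn with labels, the cyclopropyl reaction is `CCC[NH2+:3][BH3-:6].C1CC1[CH:7]=[O:9]>>CCC[NH:3][BH2:6].C1CC1[CH2:7][OH:9]`, and the methoxymethyl reaction is `CCC[NH2+:3][BH3-:6].COC[CH:7]=[O:9]>>CCC[NH:3][BH2:6].COC[CH2:7][OH:9]`. In both, B6 carries the hydrogen H6 and N3 carries the hydrogen H3, while C7 and O9 make up the carbonyl group of the aldehyde. H3-O9 and H6-C7 form, H3-N3 and B6-H6 break, and C7-O9 drops to a single bond. The products are `BNCCC`, common to both, along with the alcohols `OCC1CC1` and `COCCO`.

The group that was exchanged stands directly on C7, an atom that gains a bond, and O9 sits on the same carbon. The cyclopropyl group is a ring of three carbon atoms. The methoxymethyl group is a methylene carbon bearing a methoxy oxygen, and that methylene carbon separates the ether oxygen from C7.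

What does this exchange at C7 do to the barrier? Does the hydrogen arriving at C7 stand at a different point on its way in the two transition states? Does the transfer from N3 to O9 change its place relative to that delivery? Does the energy of the whole step differ?

For the energies, what follows is electronic energy at ωB97M-V/def2-TZVP on geometries from B3LYP-D3(BJ)/def2-SVP in the gas phase, with each barrier counted from the separated molecules, wherever nothing else is named. From the cyclopropyl member to the methoxymethyl member the barrier in electronic energy above the separated molecules at ωB97M-V/def2-TZVP//B3LYP-D3(BJ)/def2-SVP in the gas phase goes down by 1.6 kcal/mol, from 6.7 kcal/mol to 5.1 kcal/mol.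

The two transition states come next. By bond order is meant the Wiberg bond order in the IAO basis, by charge the IAO charge, at B3LYP-D3(BJ)/def2-SVP. The transition state is early in both members.

The group stands on C7. The bond to ask about next is H6-C7, and with it B6-H6, the bond that gives up the same hydrogen. How do these two compare within each member? At the transition state of the cyclopropyl member, B6-H6 and H6-C7 are about equally far along, and at the transition state of the methoxymethyl member, B6-H6 and H6-C7 are about equally far along.

The oxygen end of the carbonyl group is the next place to look. How does H3-O9 stand against H6-C7? At the transition state of the cyclopropyl member, H3-O9 is less advanced than H6-C7, and at the transition state of the methoxymethyl member, H6-C7 is further along than H3-O9. And against B6-H6? B6-H6 is further along than H3-O9 at the transition state of the cyclopropyl member, and at the transition state of the methoxymethyl member, H3-O9 is less advanced than B6-H6.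

The nitrogen end remains, where H3-N3 gives up the hydrogen that O9 takes up. At the transition state of the cyclopropyl member, H3-O9 and H3-N3 are about equally far along, and H3-O9 and H3-N3 are about equally far along at the transition state of the methoxymethyl member. Set against the bond at C7, H6-C7 is further along than H3-N3 at the transition state of the cyclopropyl member, and at the transition state of the methoxymethyl member, H6-C7 is further along than H3-N3.

Across the pair, the two members are about the same in the share of its change in bond order that H3-O9 has made, the share of its change in bond order that H6-C7 has made, the share of its change in bond order that H3-N3 has made, the share of its change in bond order that B6-H6 has made, the charge on H3, the charge on N3, the charge on B6, the charge on H6, the charge on C7 and the charge on O9, all at the transition state.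

That leaves the end of the step, the separated products. The reaction energy in electronic energy between the separate, relaxed molecules of the two sides at ωB97M-V/def2-TZVP//B3LYP-D3(BJ)/def2-SVP in the gas phase for the methoxymethyl member, -25.7 kcal/mol, is lower than that for the cyclopropyl member, -18.9 kcal/mol.

For the same pair of transition states, the barrier in electronic energy above the separated molecules at B3LYP-D3(BJ)/def2-SVP in the gas phase for the methoxymethyl member, -1.7 kcal/mol, is lower than that for the cyclopropyl member, -0.1 kcal/mol.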